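Take `[H]/[N:5]=[C:6](/[CH:4]=[N:8]\O)[NH:2]N>>N[NH:2][N:8](O)[CH:4]=[C:6]=[NH:5]`: you have to make N2-N8 and break N2-C6. The bonds that change in this step: a nitrogen-nitrogen bond forms, a carbon-nitrogen bond breaks, a carbon-carbon single bond becomes a double bond and a carbon-nitrogen double bond becomes a single bond; the members of its class, steps that start from one molecule, drawn from a public data set and recomputed here, share this pattern. For the class it counts which bonds change and which of them share an atom, nothing else in the molecule; no member has more than 9 non-hydrogen atoms.

What are you looking at on the left? An open chain with no ring, built on two carbons, C4 and C6, joined by a single bond. Look at C6: it has three neighbours, namely C4, the nitrogen N5 through a double bond, and the nitrogen N2 through a single bond. N5 bears one hydrogen. N2 bears one hydrogen and an amino group. And C4? It bears one hydrogen and a double bond to N8, and N8 carries a hydroxyl group. Which atom receives N2? N8, the nitrogen with the hydroxyl group on it. At the saddle point you find four of the five labelled atoms in a ring, with the remaining labelled atom outside it. In the product N2 is bonded to N8, C6-C4 rises to a double bond and C4-N8 drops to a single bond. N8 now bears three single bonds, to C4, N2 and the hydroxyl oxygen, and C6 has two neighbours, C4 and N5, with a double bond to each.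

The geometries come from B3LYP-D3(BJ)/def2-SVP; the barriers, electronic energies in the gas phase, count from the minimum at the reactant end of the path. Between B3LYP/def2-SVP and B3LYP-D3(BJ)/def2-SVP this step's barrier moves by -0.1 kcal/mol: from 78.6 kcal/mol to 78.5 kcal/mol. Over 67 steps of the class, computed alike, that change has a median of -0.4 kcal/mol; its middle eight tenths run from -1.0 kcal/mol to 0.0 kcal/mol: this step lies inside that span. The class's median move is small, -0.4 kcal/mol, so it is the allowance that counts; what carries over to a next step computed alike is the barrier at B3LYP/def2-SVP plus the class's median, with an allowance of 0.6 kcal/mol, as an estimate of the barrier at B3LYP-D3(BJ)/def2-SVP: in the class itself that held for eight of ten or more of the steps. Taken as it is, this step's barrier at B3LYP/def2-SVP misses the one at B3LYP-D3(BJ)/def2-SVP by 0.1 kcal/mol; once the median is added the distance is 0.3 kcal/mol (the sum: 78.2 kcal/mol): within the allowance; for this one step adding the median widens the miss. This step is itself among the 67 steps counted.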